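I take `O=[CH:4][C:12]#[C:5][C:3]#[CH:9]>>O=[C:4]=[C:12]=[C:5]=[C:3]=[CH2:9]` as the first reaction and `C=N[C:8](=[O:7])[CH:14](O)[CH:6]=C>>C=N[C:8]1([CH:6]=C)[O:7][CH:14]1O` as the second.

I begin with the named atoms of the first reaction, one by one. The molecule is an aldehyde on a chain of five carbons with two triple bonds. C4 is the aldehyde carbon. It carries the oxygen and H4. H4 is the aldehyde hydrogen, named after the carbon it starts on. C12 is joined to C4 by a single bond, and it starts the inner triple bond. C5 is the other end of that triple bond. C3 is joined to C5 by a single bond, and it starts the outer triple bond. C9 is the end of the chain. It is the terminal alkyne carbon and it carries a hydrogen of its own.

Now the second reaction. The molecule has a carbonyl group, a hydroxyl group, a vinyl group and a nitrogen with a double bond to a methylene end. C8 is the carbonyl carbon. O7 is its oxygen. C8 also carries that nitrogen. C14 is the carbon joined to C8. It bears the hydroxyl group and one hydrogen. C6 is the inner carbon of the vinyl group, and it hangs on C14.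

Back to the first reaction: what has to change? H4 moves from one end of the chain to the other. C4-H4 breaks. C9-H4 forms. Then the chain rearranges its bonds. C4-C12 rises to a double bond. C12-C5 drops to a double bond. C5-C3 rises to a double bond. C3-C9 drops to a double bond. Both triple bonds are gone. No bond between two carbons forms or breaks as drawn. What is there at the end is a cumulene: an unbroken run of double bonds from the oxygen through C4, C12, C5 and C3 to C9. C9 now carries the former H4 and its own hydrogen, a methylene end. The aldehyde group is gone. The reacting atoms form a ring of six at the transition state.

In the second reaction the moving part is the vinyl group. C14-C6 breaks. C8-C6 forms. The vinyl group has walked from C14 to its neighbour C8. C14-O7 forms. C8-O7 drops to a single bond. C8, O7 and C14 now make a three-membered ring, an epoxide. C8 ends up bearing the vinyl group and keeps the nitrogen. C14 keeps the hydroxyl group and its hydrogen. The carbonyl group is gone, and the ring is new. The reacting atoms form a ring of four at the transition state. Every bond to hydrogen sits where it sat: on the two methylene ends, on C6, on C14 and on the hydroxyl oxygen.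

Now the two drawings side by side. Each carries a carbonyl group at the start. Each moves one group from one atom to another. In the first reaction the group is a hydrogen, and the carbon-oxygen double bond stays to the end. In the second reaction the group is a vinyl group, and the carbon-oxygen double bond is lost. The first chain stays open, the second drawing gains a ring. Triple bonds appear only in the first drawing. Nitrogen and a hydroxyl group appear only in the second.

With a moving hydrogen on one side and a moving vinyl group on the other, I can place the pair: one or more of the bonds that form or break in the first reaction end at a hydrogen atom, in the second reaction none does; both start from one molecule and end as one; the two are paired because their electronic barriers lie within 5.0 kcal/mol, their heavy atoms within three, they share no molecule and are not of one class.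

The level is ωB97M-V/def2-TZVP on geometries from B3LYP-D3(BJ)/def2-SVP in the gas phase throughout; each barrier is counted from the minimum at the reactant end of the path. Temperature 298.15 K; zero-point and thermal terms from a frequency calculation at B3LYP-D3(BJ)/def2-SVP.

For the first reaction, in kcal/mol: 72.0 in electronic energy, 68.5 with zero-point energy, 67.9 as an enthalpy, 69.0 as a free energy (harmonic, 1 atm), 68.9 as a free energy (low modes after Grimme, 1 M). From electronic energy to free energy, the second reaction's barrier in kcal/mol reads 70.9 (electronic energy), 69.2 (zero-point energy added), 68.6 (enthalpy), 70.6 (free energy, harmonic, 1 atm), 70.0 (free energy, low modes after Grimme, 1 M).

Moving the standard state from 1 atm to 1 M leaves both free-energy barriers as they are: in each reaction one species goes in and one saddle point comes out. Apart from the standard state, the last step moves the first reaction's barrier by -0.1 and the second's by -0.6 kcal/mol: the low modes' treatment after Grimme.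

In electronic energy the first reaction's barrier is the higher by 1.1 kcal/mol; in free energy (low modes after Grimme, 1 M) the second reaction's is, by 1.1 kcal/mol: the order has turned round. Zero-point energy changes the first reaction's barrier less the second's by -1.8, the step to enthalpy by 0.0, the step to free energy by -0.9 and the last step by +0.5 kcal/mol; a plus raises the first reaction's barrier against the second's. No other step moves the gap as far as zero-point energy does; among pairs of this kind (a hydrogen at the changing bonds in one reaction alone; both from one molecule to one) chosen as this one is, computed alike, in which one step leads at all, it is that step in 74 of every 100. With zero-point energy the first reaction's barrier changes by -3.5 and the second reaction's by -1.7 kcal/mol: the lower step is the first reaction's.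

C4-H4 is the bond that breaks, and it sits at the aldehyde end of the chain as drawn. The drawings show two bonds to hydrogen at the start of the first reaction and seven at the start of the second. Above 2,500 cm-1 the first reaction has two modes in the reactant and one at the saddle point, the second seven and seven; in both the first count equals the number of bonds to hydrogen atoms; the first reaction has one such mode fewer at its saddle point and one bond to hydrogen that breaks, C4-H4; the second reaction has none fewer and none that breaks. The modes above 2,500 cm-1 move the first reaction's barrier by -4.4 and the second's by +0.1 kcal/mol: the first reaction's part is the lower; all other modes together move the first's by +0.9 and the second's by -1.8 kcal/mol. As in 79 of 100 pairs of this kind, the reaction with a hydrogen among the atoms whose bonds form or break has the lower zero-point step; this share is counted over all pairs of the kind, and asks only which zero-point step is the lower. Stretches of bonds to hydrogen make up the modes above 2,500 cm-1; the first reaction's saddle point has one such stretch fewer than the reactant, that of the bond to hydrogen that breaks, and that stretch's zero-point energy comes off the barrier; all other modes together close again 2.7 kcal/mol of the gap of 4.5 kcal/mol that the modes above 2,500 cm-1 put between the two zero-point steps.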